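Take the two molecules in turn, and start with `COC(=O)[C:6]#[N+:4][S-:3]`. C6 carries the methyl ester group and is triply bonded to N4. N4 bears the formal positive charge, and S3, bonded to it at the end of the chain, bears the formal negative one. Now look at `CO[C:1]1=[CH:2]CCC1=O`, a five-membered ring. C1 and C2 are joined by the ring's double bond. C1 carries a methoxy group and is bonded to the ketone carbon, while C2 carries one hydrogen and is bonded to a ring methylene. Put the two side by side and you have the whole change as drawn: `COC(=O)[C:6]#[N+:4][S-:3].CO[C:1]1=[CH:2]CCC1=O>>COC(=O)[C:6]1=[N:4][S:3][C@@H:2]2CCC(=O)[C@:1]12OC`. What happens to the bonds? Two bonds form, C6-C1 and S3-C2. C1-C2 drops to a single bond, and C6-N4 drops to a double bond. The product holds a new five-membered ring, fused to the old one. The step drawn here, read from left to right, is a 1,3-dipolar cycloaddition of a nitrile sulfide to an alkene.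

So what is open? How high is the saddle point on the way there? Is "the barrier" one number or several? And which one do you quote when a colleague asks? Let us agree on a convention. Barriers are counted from the separated molecules; unless something else is named they are given in electronic energy, in the gas phase, at ωB97M-V/def2-TZVP//B3LYP-D3(BJ)/def2-SVP. On that footing the saddle point stands at a barrier of 8.8 kcal/mol in electronic energy above the separated molecules at ωB97M-V/def2-TZVP//B3LYP-D3(BJ)/def2-SVP in the gas phase.

Now walk through the kinds of energy. Zero-point energy comes in next, and you arrive at a barrier of 9.4 kcal/mol in electronic energy with zero-point energy above the separated molecules at ωB97M-V/def2-TZVP//B3LYP-D3(BJ)/def2-SVP in the gas phase. What about enthalpy? The enthalpy of activation is the heat that must go in at constant pressure to bring the reactants to the saddle point, thermal motion included. For this step the calculation has a barrier of 9.1 kcal/mol in enthalpy above the separated molecules at ωB97M-V/def2-TZVP//B3LYP-D3(BJ)/def2-SVP in the gas phase. Now free energy, in its harmonic form: here you meet a barrier of 23.1 kcal/mol in free energy (harmonic, 1 atm) above the separated molecules at ωB97M-V/def2-TZVP//B3LYP-D3(BJ)/def2-SVP in the gas phase. What about the treatment of the low modes? The calculation has a barrier of 23.7 kcal/mol in free energy (low modes after Grimme, 1 atm) above the separated molecules at ωB97M-V/def2-TZVP//B3LYP-D3(BJ)/def2-SVP in the gas phase. And the standard state? The harmonic free energy comes to a barrier of 21.2 kcal/mol in free energy (harmonic, 1 M) above the separated molecules at ωB97M-V/def2-TZVP//B3LYP-D3(BJ)/def2-SVP in the gas phase. With the low modes treated as before, you get a barrier of 21.8 kcal/mol in free energy (low modes after Grimme, 1 M) above the separated molecules at ωB97M-V/def2-TZVP//B3LYP-D3(BJ)/def2-SVP in the gas phase.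

Next, keep the structures and change only the method behind the energy. With the saddle point and the minima on both sides kept as optimised at B3LYP-D3(BJ)/def2-SVP, the barrier in electronic energy above the separated molecules in the gas phase comes to 3.6 kcal/mol at B3LYP-D3(BJ)/def2-SVP, 8.5 kcal/mol at M06-2X/6-311+G(d,p), 7.1 kcal/mol at PBE0-D3(BJ)/def2-TZVP and 8.8 kcal/mol at ωB97M-V/def2-TZVP. How does each compare with the level that produced the geometries? Going from B3LYP-D3(BJ)/def2-SVP to M06-2X/6-311+G(d,p)//B3LYP-D3(BJ)/def2-SVP, in electronic energy in the gas phase, raises the barrier, counted from the separated molecules, by 4.9 kcal/mol. And the other one? Going from B3LYP-D3(BJ)/def2-SVP to PBE0-D3(BJ)/def2-TZVP//B3LYP-D3(BJ)/def2-SVP, in electronic energy in the gas phase, raises the barrier, counted from the separated molecules, by 3.5 kcal/mol.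

Last, what does a continuum around the molecules do? Going from the gas phase to a conductor-like polarizable continuum model of toluene at B3LYP-D3(BJ)/def2-SVP, in electronic energy, raises the barrier, counted from the separated molecules, by 2.4 kcal/mol. Going from the gas phase to the SMD (solvation model based on density) continuum model of toluene at B3LYP-D3(BJ)/def2-SVP, in electronic energy, raises the barrier, counted from the separated molecules, by 4.3 kcal/mol. And the other medium? Going from the gas phase to a conductor-like polarizable continuum model of acetonitrile at B3LYP-D3(BJ)/def2-SVP, in electronic energy, raises the barrier, counted from the separated molecules, by 4.6 kcal/mol. Going from the gas phase to the SMD (solvation model based on density) continuum model of acetonitrile at B3LYP-D3(BJ)/def2-SVP, in electronic energy, raises the barrier, counted from the separated molecules, by 5.5 kcal/mol.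

Where does the step lead? The path shows a reaction energy in electronic energy between the minima at the two ends of the path at B3LYP-D3(BJ)/def2-SVP in the gas phase that comes to -24.8 kcal/mol. The step has a reaction energy in electronic energy between the minima at the two ends of the path at ωB97M-V/def2-TZVP//B3LYP-D3(BJ)/def2-SVP in the gas phase that comes to -39.0 kcal/mol.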